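`C=CC[N+:6](=[CH2:5])[O-:8].CCO[C:2](C)=[CH2:7]`

Two bonds have to be made in this step, C5-C2 and O8-C7: `C=CC[N+:6](=[CH2:5])[O-:8].CCO[C:2](C)=[CH2:7]>>C=CC[N:6]1[CH2:5][C@:2](C)(OCC)[CH2:7][O:8]1`. C5-N6 drops to a single bond, and C2-C7 drops to a single bond. The step drawn here, read from left to right, is a 1,3-dipolar cycloaddition of a nitrone to an alkene.

Check each atom before trusting the drawing. In `C=CC[N+:6](=[CH2:5])[O-:8]`, N6 carries three groups: the methylene carbon C5, the oxygen O8 and an allyl group. N6 bears the formal plus charge and O8 the formal minus charge. In `CCO[C:2](C)=[CH2:7]`, C2 carries a methyl group and an ethoxy group, and C7 is a methylene end. So the new bonds join the methylene end C5 to the substituted carbon C2, and O8 to the methylene end C7. C5 and C7 each carry two hydrogens on both sides of the arrow, and C2 carries none on either side.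

Now read the other side: `C=CC[N:6]1[CH2:5][C@:2](C)(OCC)[CH2:7][O:8]1` has a five-membered ring. Walk round that ring: N6, C5, C2, C7, O8, and back to N6. N6-O8 is drawn as a single bond on both sides and lies in the ring. C2 now has four neighbours: C5, C7, the methyl carbon and the ethoxy oxygen. The allyl group on N6 keeps its double bond as drawn.

The drawing stops there; energies and distances have to come from the calculation. The level is B3LYP-D3(BJ)/def2-SVP in the gas phase, the energies are given in electronic energy and a barrier is counted from the complex of the two partners, unless something else is named. Bond orders are Wiberg bond orders in the IAO basis.

Where does the transition state lie? The transition state comes at 48% of the stretch of the path in which the bonds change. And how much of the change in bond order stands at that point? The two forming bonds have made 43% of their change in bond order at the transition state, on average: by that measure (under 40% early, over 60% late) it is central; where it lies on the way, in per cent of the stretch, is another measure. Look at C5-C2 and O8-C7 there: what lengths and bond orders do they have? 48% of the way along the stretch of the path in which the bonds change, the electronic energy at B3LYP-D3(BJ)/def2-SVP in the gas phase lies 22.5 kcal/mol above the complex of the two partners; C5-C2 measures 2.12 Å (bond order 0.43), O8-C7 measures 2.06 Å (0.40).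

How high is that saddle point, then? The calculation gives a 22.5 kcal/mol barrier in electronic energy above the complex of the two partners at B3LYP-D3(BJ)/def2-SVP in the gas phase. A second level, on the same geometry, gives a 26.1 kcal/mol barrier in electronic energy above the complex of the two partners at ωB97M-V/def2-TZVP//B3LYP-D3(BJ)/def2-SVP in the gas phase.

One sentence on the shape of the path: along the path the bonds change in one stage. What do C5-C2 and O8-C7 measure close to the end of the stretch? 96% of the way along the stretch of the path in which the bonds change, the electronic energy at B3LYP-D3(BJ)/def2-SVP in the gas phase lies 7.8 kcal/mol below the complex of the two partners; C5-C2 measures 1.63 Å (bond order 0.91), O8-C7 measures 1.57 Å (0.89).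

Careful: the path goes on beyond the point at 96% of that stretch: the energy there is still 9.4 kcal/mol above the minimum at the product end of the path. The step as a whole has a reaction energy that comes to -17.2 kcal/mol in electronic energy between the minima at the two ends of the path at B3LYP-D3(BJ)/def2-SVP in the gas phase.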